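Start on the left of this drawing, and look at what sits on and beside the reacting atoms: `C[C:6]1=[CH:7][CH2:8][CH2:10][CH:12]=[C:3]1c1cccnc1.[CH:11]#[CH:5]>>C[c:6]1[cH:7][cH:8][cH:10][cH:12][c:3]1-c1cccnc1.[CH2:11]=[CH2:5]`. The step drawn here, read from left to right, is a transfer of two hydrogens from a cyclohexadiene to an alkyne, drawn as one step.

What is the ring on the left? You have six carbons, C3, C6, C7, C8, C10 and C12, with one double bond between C6 and C7 and another between C3 and C12, and the single bond C3-C6 links those two double bonds. Which carbons carry the hydrogens that react? They are C8 and C10, two methylene carbons bonded to each other, and each holds one further hydrogen besides H8 on C8 and H10 on C10. Their ring neighbours are C7, attached to C8, and C12, attached to C10, and each of these bears one hydrogen. What sits on the other two ring carbons? C6 carries a methyl group, and C3 carries a pyridine ring, joined through a carbon separated from the ring nitrogen by one ring carbon.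

The partner is ethyne: C11 and C5 share a triple bond, and each bears one hydrogen.

What do you find on the product side? Two bonds are new, H8-C11 and H10-C5, and two are gone, H8-C8 and C10-H10. C11 and C5 now belong to ethene, joined by a double bond, with two hydrogens on each carbon. The other product is a benzene ring bonded to a pyridine ring, with a methyl group on the ring carbon beside that link; C8 and C10 are now benzene ring carbons with one hydrogen each.

The geometries come from B3LYP-D3(BJ)/def2-SVP and stay the same at both levels; the energies are electronic, in the gas phase; a reaction energy is the difference between the separate, relaxed molecules of the two sides. The reaction energy of this step is -54.8 kcal/mol at B3LYP-D3(BJ)/def2-SVP, -53.7 kcal/mol at B3LYP-D3(BJ)/def2-TZVP: the reaction energy shifts by +1.1 kcal/mol. In this class, with 46 steps counted, the shift has its median at +0.9 kcal/mol; +0.6 kcal/mol to +1.4 kcal/mol holds eight of ten; among those counted, this step lies inside that span. As to a further step of the class, add 0.9 kcal/mol to its reaction energy at B3LYP-D3(BJ)/def2-SVP to estimate the one at B3LYP-D3(BJ)/def2-TZVP, with a margin of 0.5 kcal/mol, that span's farthest reach from its median; such a margin covers the move from one level to the other and says nothing of the error left at the second; the margin, 0.5 kcal/mol, is more than half of the median's 0.9 kcal/mol: the rule tells which way the reaction energy shifts rather than by how much. For this step the rule yields -54.8 kcal/mol plus 0.9 kcal/mol, that is -53.9 kcal/mol, where B3LYP-D3(BJ)/def2-TZVP gives -53.7 kcal/mol, a gap of 0.2 kcal/mol, inside the margin; without the median shift the two values lie 1.1 kcal/mol apart.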